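What is the barrier for `O=[N+]([O-])[C:5]1=[CH:2][CH2:8][S:7](=O)(=O)[CH2:9][CH:1]=[CH:10]1>>O=[N+]([O-])/[C:5]([CH:2]=[CH2:8])=[CH:10]/[CH:1]=[CH2:9].O=[S:7]=O`, and how far apart do two kinds of calculation put it?

Two bonds have to break, C8-S7 and C9-S7, and no new bond joins atoms that were apart. The step drawn here, read from left to right, is a cheletropic loss of sulfur dioxide from a 2,7-dihydrothiepine 1,1-dioxide to a hexa-1,3,5-triene whose middle double bond is cis along the chain. The reactant is a seven-membered ring in which S7 carries two oxygen atoms and stands between the methylene carbons C8 and C9. C2, C5, C10 and C1 complete the ring, with double bonds drawn at C2-C5 and C10-C1. C5 bears the nitro group, while C2, C10 and C1 bear one hydrogen each. S7 departs with its two oxygen atoms as sulfur dioxide. C2-C5 drops to a single bond, and C10-C1 drops to a single bond. C8-C2, C5-C10 and C1-C9 each rise to a double bond. In the open chain, C8 and C9 are now methylene ends with no bond to sulfur, and the nitro group on C5 stands on the new double bond to C10.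

Gas phase, electronic energies, barriers from the reactant at its lowest located minimum; the geometries come from B3LYP-D3(BJ)/def2-SVP. This step's barrier reads 33.7 kcal/mol at M06-2X/def2-TZVP and 36.6 kcal/mol at ωB97M-V/def2-TZVP, a move by +2.9 kcal/mol. Its class, 109 steps computed alike, has a median of +2.7 kcal/mol for that change, with eight of ten from +2.5 kcal/mol to +3.0 kcal/mol: this step lies inside that span. Take the barrier at M06-2X/def2-TZVP of a next step computed alike and add the median of its class; the barrier at ωB97M-V/def2-TZVP should lie within 0.3 kcal/mol of that: of the steps counted, eight of ten or more bear that out. With nothing added this step's barrier at M06-2X/def2-TZVP lies 2.9 kcal/mol from the one at ωB97M-V/def2-TZVP; the class's median brings it to 36.4 kcal/mol, which is 0.2 kcal/mol off: within the allowance. This step is one of the 109 steps counted.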